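`COC/[CH:9]=[S+:7]/[O-:2].C[C:1]#[C:3]c1ccoc1>>COC[C@H:9]1[S:7][O:2][C:3](c2ccoc2)=[C:1]1C`

`C/[CH:9]=[S+:7]/[O-:2].C[C:1]#[C:3]c1ccoc1>>C[C@H:9]1[S:7][O:2][C:3](c2ccoc2)=[C:1]1C`

One class holds both reactions shown: taken from left to right as drawn, either one is a 1,3-dipolar cycloaddition of a sulfine (a thiocarbonyl oxide) to an alkyne.

The single change between the two structures is the group on C9: a methoxymethyl group in the methoxymethyl member, a methyl group in the methyl member. The left-hand side of each reaction holds two molecules. One is the sulfine, in which C9 carries a hydrogen and the varied group and is doubly bonded to S7; S7, formally positive, is bonded to the formally negative O2. The other is the alkyne, with a triple bond C1-C3, a methyl group on C1 and a furan ring on C3. The right-hand side of each reaction holds one molecule, uncharged, with a five-membered ring of C9, S7, O2, C3 and C1. This ring has two new bonds: C9-C1 forms, and O2-C3 forms. C9-S7 drops to a single bond, and C1-C3, triple on the left-hand side, is a double bond on the right-hand side. No pair of bonded atoms is parted in the drawing. The varied group sits directly on C9, one of the atoms whose bonds change, on both sides of each reaction: in the sulfine on the carbon end of C9-S7, in the ring on the carbon joined to S7 and C1.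

What is compared throughout is the electronic reaction energy in the gas phase; the same structures, those optimised at B3LYP-D3(BJ)/def2-SVP, are used at both levels; which member has the lower, that is the more negative, reaction energy is said only for differences above 1.0 kcal/mol; right-hand side less left-hand side, taken between the separate, relaxed molecules of the two sides: that is either member's reaction energy.

At B3LYP-D3(BJ)/def2-SVP the methoxymethyl member shows a reaction energy of -62.7 kcal/mol, the methyl member one of -60.8 kcal/mol: a difference of 1.9 kcal/mol, and the methoxymethyl member lies lower.

For the reaction energy at ωB97M-V/def2-TZVP the calculation returns -50.5 kcal/mol for the methoxymethyl member and -49.5 kcal/mol for the methyl member; with a difference of 1.0 kcal/mol no lower member is named.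

The difference, the methyl member's reaction energy less the methoxymethyl member's, is itself a reaction energy: that of a formal exchange, the methyl member's reaction run forwards and the methoxymethyl member's run backwards.

On going from B3LYP-D3(BJ)/def2-SVP to ωB97M-V/def2-TZVP the reaction energy of the methoxymethyl member shifts by +12.2 kcal/mol, the one of the methyl member by +11.3 kcal/mol; with its sign, the difference is +1.9 kcal/mol before and +1.0 kcal/mol after the change, 0.9 kcal/mol apart.

In this class, where 617 pairs of 500 reactions are counted, a reaction energy shifts by 11.7 kcal/mol in the median, a difference by 0.6 kcal/mol (sizes only); eight in ten differences change by 1.9 kcal/mol at most; a lower member is named at B3LYP-D3(BJ)/def2-SVP in 470 pairs; at ωB97M-V/def2-TZVP that member stays lower in 400, gives way in none, and the call is too close in 70; this pair is one of the pairs counted for the class.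

Looking ahead to the next pair of this class, the difference at ωB97M-V/def2-TZVP can be put equal to the one at B3LYP-D3(BJ)/def2-SVP, a rule that is off by 1.9 kcal/mol or less eight times out of ten; in 400 of the 470 ranked pairs the lower member stays the same; a difference changes by 0.6 kcal/mol in the median, a reaction energy on its own shifts by 11.7 kcal/mol: at least twice as much; agreement between the two settings is counted; the accuracy of either level is a separate matter.

This pair: a change of 0.9 kcal/mol in the difference, within the 1.9 kcal/mol that covers eight pairs in ten; the methoxymethyl member lies lower at B3LYP-D3(BJ)/def2-SVP, while at ωB97M-V/def2-TZVP no lower member can be named.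

How often such an estimate holds was counted on some computed cases of the class; for further cases it may hold less often.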